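`CS[C:5](=[S:4])[O:1][CH2:7][CH2:2]OC(C)=O`

A: Start with the ring in which the bonds change: H2, C2, C7, O1, C5 and S4, six atoms at the saddle point. The reactant is `CS[C:5](=[S:4])[O:1][CH2:7][CH2:2]OC(C)=O`. The thiocarbonyl sulfur S4 takes the hydrogen H2 from C2, the carbon that carries the acetate group.

B: Then go through the bonds one by one.

A: H2-S4 forms. H2-C2 breaks. C7-O1 breaks. C2-C7 rises to a double bond, and O1-C5 rises to a double bond as well. C5-S4 drops to a single bond.

B: What leaves the ring, then?

A: Two molecules: `CSC(=O)S`, which holds the new sulfur-hydrogen bond and a carbonyl group, and the vinyl acetate `C=COC(C)=O`.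

B: Where were the geometries found?

A: The saddle point and the minima on both sides were optimised at B3LYP-D3(BJ)/def2-SVP in the gas phase. The two further levels are single points on those structures.

B: Two questions, then. How high is the barrier? And what happens to that number when the level is changed on the same structures?

A: The convention comes ahead of any energy: what follows is electronic energy at B3LYP-D3(BJ)/def2-SVP in the gas phase wherever nothing else is named, with each barrier counted from the reactant at its lowest located minimum.

B: Shifts next, taking the basis sets one after another.

A: For the Pople-type basis set, in electronic energy in the gas phase, the change from B3LYP-D3(BJ)/def2-SVP to B3LYP-D3(BJ)/6-31G(d)//B3LYP-D3(BJ)/def2-SVP raises the barrier, counted from the reactant at its lowest located minimum, by 1.4 kcal/mol.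

B: And the triple-zeta basis set?

A: There, in electronic energy in the gas phase, the change from B3LYP-D3(BJ)/def2-SVP to B3LYP-D3(BJ)/def2-TZVP//B3LYP-D3(BJ)/def2-SVP moves the barrier, counted from the reactant at its lowest located minimum, by 0.7 kcal/mol, which counts as about the same.

B: Now the barriers themselves, in the same order of levels.

A: The calculation finds that, with the saddle point and the minima on both sides kept as optimised at B3LYP-D3(BJ)/def2-SVP, the barrier in electronic energy above the reactant at its lowest located minimum in the gas phase comes to 42.7 kcal/mol at B3LYP-D3(BJ)/def2-SVP, 44.1 kcal/mol at B3LYP-D3(BJ)/6-31G(d) and 42.0 kcal/mol at B3LYP-D3(BJ)/def2-TZVP.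

B: The products are two separate molecules. What does the reaction energy come to at the geometry's own level?

A: The step has a 13.7 kcal/mol reaction energy in electronic energy between the separate, relaxed molecules of the two sides at B3LYP-D3(BJ)/def2-SVP in the gas phase.

B: And the single points?

A: The next entry is a 17.1 kcal/mol reaction energy in electronic energy between the separate, relaxed molecules of the two sides at B3LYP-D3(BJ)/6-31G(d)//B3LYP-D3(BJ)/def2-SVP in the gas phase.

B: And the remaining one?

A: That single point yields an 8.4 kcal/mol reaction energy in electronic energy between the separate, relaxed molecules of the two sides at B3LYP-D3(BJ)/def2-TZVP//B3LYP-D3(BJ)/def2-SVP in the gas phase.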